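The forecaster had the structures, the list of bonds that change, the level and the medium in hand, and it saw no number from the calculation. The reaction as drawn is `COC(=O)[C:8]1=[C:6](C2OCCO2)[N:5](C)[C:7](=[O:9])[C:2]1=O>>COC(=O)[C:8](/[C:6](C1OCCO1)=[N:5]/C)=[C:2]=O.[C-:7]#[O+:9]`. The step drawn here, read from left to right, is a loss of carbon monoxide from a pyrrole-2,3-dione to an imidoylketene.

The reactant holds a five-membered ring of N5, C6, C8, C2 and C7. N5 bears a methyl group, C6 bears a dioxolane ring, C8 bears a methyl ester group, and C2 is a ketone carbon. C7 is a carbonyl carbon, double-bonded to O9 and joined to the ring through N5 and C2. Both of those ring bonds break, so C7 departs with O9 as carbon monoxide. In the open-chain product N5-C6 rises to a double bond, C8-C6 drops to a single bond, and C2-C8 rises to a double bond, which leaves C2 as the central carbon of a ketene, while in the carbon monoxide C7-O9 rises to a triple bond.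

The forecaster reasoned that C7-C2 would stretch easily because it links two carbonyl carbons. It expected the ester group on C8 and the ketone at C2 to accept the electron density released as that bond lengthened. The forecaster thought of N5-C7 as an amide bond with lone-pair donation from the nitrogen into the carbonyl, and it expected that bond to resist stretching. At the transition state C7-C2 should therefore be well stretched, while N5-C7 should be only moderately elongated. The forecaster argued that losing carbon monoxide would be costly, with the conjugation of the dione ring traded for a ketene and a free diatomic. The forecaster concluded that an endothermic step would put the transition state at a central position. The forecaster inferred the height of the barrier from the same cost.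

The energies come next. Unless something else is named, an energy here is an electronic energy at ωB97X-D/def2-SVP on geometries from B3LYP-D3(BJ)/def2-SVP in the gas phase, and a barrier is counted from the reactant at its lowest located minimum. The climb to the transition state comes out as a 54.6 kcal/mol barrier in electronic energy above the reactant at its lowest located minimum at ωB97X-D/def2-SVP//B3LYP-D3(BJ)/def2-SVP in the gas phase. The blind forecast of 38.0 kcal/mol for the barrier in electronic energy above the reactant at its lowest located minimum at ωB97X-D/def2-SVP//B3LYP-D3(BJ)/def2-SVP in the gas phase was 16.6 kcal/mol too low. The whole step carries a 43.7 kcal/mol reaction energy in electronic energy between the separate, relaxed molecules of the two sides at ωB97X-D/def2-SVP//B3LYP-D3(BJ)/def2-SVP in the gas phase.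

The geometry of the saddle point answers the question of the two breaking bonds. The path opens with N5-C7 at 1.40 Å at the reactant end of the path, and the optimised saddle point has N5-C7 at 2.09 Å at the transition state. The forecast of 1.75 Å for N5-C7 was 0.34 Å too short. The other ring bond of the departing carbon runs from C7-C2 at 1.56 Å at the reactant end of the path to C7-C2 at 2.25 Å at the transition state. The forecast of 2.05 Å for C7-C2 was 0.20 Å too short. The motion across the saddle point appears as a single imaginary frequency of 219i cm-1. Of the stretching of the two breaking bonds in the imaginary mode, N5-C7 makes up 40%, and of the stretching of the two breaking bonds in the imaginary mode, C7-C2 makes up 60%.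

Bond orders and charges describe the same structure electronically. Charges are IAO charges and bond orders are Wiberg bond orders in the IAO basis, at B3LYP-D3(BJ)/def2-SVP. The two breaking bonds show an N5-C7 bond order of 0.31 at the transition state and a C7-C2 bond order of 0.25. On the atoms of the remaining chain the same structure has an N5-C6 bond order of 1.75, a C2-C8 bond order of 1.43 and a C8-C6 bond order of 1.08. The departing carbon monoxide has a C7-O9 bond order of 2.33. The charges set C7 with a charge of 0.38 e at the reactant end of the path beside C7 with a charge of 0.18 e at the transition state. The ring nitrogen appears as N5 with a charge of -0.15 e at the reactant end of the path and as N5 with a charge of -0.21 e at the transition state.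

What remains is the position of the saddle point on the path. Along the path the bonds change in one stage, with a synchronicity of 0.97 at the transition state. N5-C7 stands at 75% of its change in bond order at the transition state, and C7-C2 stands at 71% of its change in bond order. The two breaking bonds have made 73% of their change in bond order on average. The blind forecast that the transition state would be central does not hold: this is a late transition state. With the geometries unchanged, a better level, ωB97M-V/def2-TZVP, gives this step a barrier of 45.6 kcal/mol and a reaction energy of +30.6 kcal/mol.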